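`CN(C)[C@@]1(C)c2ccccc2CC[C:4]1=[O:5].[FeH2:1]<-1<-2(<-[C-]#[O+])<-[NH:8](CC[P:3]2(C)C)CC[P:7]1(C)C`

On both sides of this step the ring fused to the benzene ring keeps its dimethylamino and methyl groups on the carbon beside C4, and H1a stays on Fe1: `CN(C)[C@@]1(C)c2ccccc2CC[C:4]1=[O:5].[FeH2:1]<-1<-2(<-[C-]#[O+])<-[NH:8](CC[P:3]2(C)C)CC[P:7]1(C)C>>CN(C)[C@@]1(C)c2ccccc2CC[C@H:4]1[O-:5].[FeH+:1]<-1<-2(<-[C-]#[O+])<-[P:7](CC[NH:8]1CC[P:3]2(C)C)(C)C`. A neural network potential named OrbMol v2 produced structures and energies. At the start the two drawn molecules form one complex. The ligands of Fe1 at the start include carbon monoxide and an amine pincer with two dimethylphosphino arms. An arrow in the drawing is a bond whose two electrons come from the ligand. Fe1 also carries H1b and H1a, N8 carries H8, and C4 is the ketone carbon of the ring, with O5 as its oxygen. As drawn, the step is a hydride transfer from iron to a carbonyl carbon, which gives an ion pair. As the drawing has it, C4-H1b forms while Fe1-H1b breaks. The drawn end gives O5 a negative charge and Fe1 a positive one, and C4 becomes a stereocentre carrying the former H1b.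

The drawing leaves several matters open. Does H1b part from Fe1 altogether by the end? The drawing omits it, but at the end H1b is still held by Fe1 as well. What becomes of H8 once O5 carries the charge? At the end H8 is still on N8 and holds O5, and the two ions lie together as a pair. Which spin state do the three points share? All three points were treated as singlets. No bond lengths are given for the start and the end, as too few were checked.

How far has H1b travelled between Fe1 and C4 in the transition state? C4-H1b comes to 1.62 Å in the transition state, and at the saddle point Fe1-H1b stands at 1.65 Å. Where do O5 and H8 stand at that moment? At the transition state O5···H8 stands at 2.07 Å, and N8-H8 is 1.03 Å in the transition state. O5-C4 is 1.25 Å at the saddle. How does the shell around Fe1 look there? Fe1-H1a measures 1.55 Å at the transition state, and Fe1-P3 reads 2.22 Å at the saddle. At the saddle point Fe1-P7 reads 2.17 Å.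

OrbMol v2 approximates ωB97M-V/def2-TZVPD; a small network taught at this level on similar steps corrected the electronic energies. Electronic energies hold no zero-point energy, and a hydrogen moves in this step. Counting starts at the starting minimum, in gas-phase electronic energy. The step requires a climb of 8.0 kcal/mol to the saddle point. A single arrangement and conformer of the partners was followed, and a lower one may exist. The end lies 4.2 kcal/mol above the start. The return from the end requires 3.8 kcal/mol for the reverse step.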